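In `C[C:2](=O)[CH:7](C)/[N:1]=[C:6](\C)N>>C[C:2](=O)[C:6](C)(N)/[N:1]=[CH:7]/C`, this step has to make C2-C6 and break C7-C2. The steps of its class are taken from two public data sets and computed anew: those in which the same pattern of bonds between the same elements forms, breaks and changes in order.

The reactant is an open chain with no ring as drawn, and it carries a ketone and an amidine linked through N1. C2 is the carbonyl carbon of an acetyl group: it bears the carbonyl oxygen, a methyl group and C7. C7 is a saturated carbon that bears one hydrogen, a methyl group, C2 and N1. N1 bears no hydrogen; it has a single bond to C7 and a double bond to C6. C6 bears a methyl group and an amino group besides N1. The nitrogen of that amino group is not among the reacting atoms, and neither is the carbonyl oxygen on C2.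

The acetyl group changes its point of attachment. C2 is bound to C7 on the left of the arrow and to C6 on the right, and C7 and C6 are both neighbours of N1. At the saddle point the reacting atoms C2, C6, N1 and C7 form a ring of four atoms. Along with the exchange at C2, C7-N1 rises to a double bond and C6-N1 drops to a single bond.

The product has C2-C6 as its new bond. C6 now bears the acetyl group, a methyl group, the amino group and N1, all through single bonds. C7 now bears one hydrogen and a methyl group, and it has a new double bond to N1.

The geometries come from B3LYP-D3(BJ)/def2-SVP; the barriers, electronic energies in the gas phase, count from the minimum at the reactant end of the path. This step's barrier reads 79.9 kcal/mol at M06-2X/def2-TZVP and 82.2 kcal/mol at ωB97M-V/def2-TZVP, a move by +2.3 kcal/mol. For that change the class's median is +0.7 kcal/mol over 135 steps computed alike; eight of ten lie between -1.7 kcal/mol and +2.5 kcal/mol; this step lies inside that span. What to allow for on a next step of this class computed alike: 2.4 kcal/mol around the barrier at M06-2X/def2-TZVP with the class's median added, as in eight of ten or more of these steps. On this step itself 79.9 kcal/mol with the median added gives 80.6 kcal/mol, 1.6 kcal/mol from the 82.2 kcal/mol at ωB97M-V/def2-TZVP: within that allowance; without the median added the miss is 2.3 kcal/mol; this step is itself among the 135 steps counted.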